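`CC[C:3]12O[N:9]1[C:4](O)=[CH:7]2`

A: One bond has to break, C3-N9. In `CC[C:3]12O[N:9]1[C:4](O)=[CH:7]2` C3 is joined to N9, to the ring oxygen and to C7, and it carries the ethyl group. N9 is joined to C3, to that same oxygen and to C4, which carries the hydroxyl group.

B: Then C3-N9 is shared between two rings?

A: Yes. C3, the oxygen and N9 make a three-membered ring as drawn. C3, N9, C4 and C7 make a four-membered one. C3-N9 breaks, the two rings merge, and the product `CC[c:3]1o[n:9][c:4](O)[cH:7]1` has a single five-membered ring that runs through C3, the oxygen, N9, C4 and C7.

B: No new bond, then. What happens to the other ring bonds?

A: The drawing of the product gives all five ring atoms as one conjugated ring, with ethyl still on C3 and hydroxyl still on C4. I name only the break by label.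

B: Fine. Before any energy I want the convention.

A: Here it is: unless something else is named, an energy here is an electronic energy at B3LYP-D3(BJ)/def2-SVP in the gas phase, and a barrier is counted from the minimum at the reactant end of the path.

B: How high is the saddle point above the bicyclic minimum, and where does the product end lie?

A: For the climb the calculation finds a 20.1 kcal/mol barrier in electronic energy above the minimum at the reactant end of the path at B3LYP-D3(BJ)/def2-SVP in the gas phase. The two ends of the path are separated by a reaction energy of -71.8 kcal/mol in electronic energy between the minima at the two ends of the path at B3LYP-D3(BJ)/def2-SVP in the gas phase.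

B: The saddle point and both minima were optimised there, and every other level is a single point on those geometries. What does the dispersion term contribute?

A: With the term left out, the same geometries have a 20.2 kcal/mol barrier in electronic energy above the minimum at the reactant end of the path at B3LYP/def2-SVP//B3LYP-D3(BJ)/def2-SVP in the gas phase. Put as a shift, at B3LYP-D3(BJ)/def2-SVP, in electronic energy, the D3(BJ) dispersion term moves the barrier, counted from the minimum at the reactant end of the path, by 0.1 kcal/mol, which counts as about the same.

B: And the reaction energy in that setting?

A: It comes out as a reaction energy of -71.5 kcal/mol in electronic energy between the minima at the two ends of the path at B3LYP/def2-SVP//B3LYP-D3(BJ)/def2-SVP in the gas phase.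

B: Next level by name, with the other basis set.

A: There the step has a 22.0 kcal/mol barrier in electronic energy above the minimum at the reactant end of the path at M06-2X/def2-TZVP//B3LYP-D3(BJ)/def2-SVP in the gas phase. Against the geometry's own level, in electronic energy in the gas phase, the change from B3LYP-D3(BJ)/def2-SVP to M06-2X/def2-TZVP//B3LYP-D3(BJ)/def2-SVP raises the barrier, counted from the minimum at the reactant end of the path, by 1.9 kcal/mol. The ends of the path are separated by a reaction energy of -67.5 kcal/mol in electronic energy between the minima at the two ends of the path at M06-2X/def2-TZVP//B3LYP-D3(BJ)/def2-SVP in the gas phase.

B: And the remaining level?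

A: The single points yield a 20.7 kcal/mol barrier in electronic energy above the minimum at the reactant end of the path at ωB97M-V/def2-TZVP//B3LYP-D3(BJ)/def2-SVP in the gas phase and a reaction energy of -67.3 kcal/mol in electronic energy between the minima at the two ends of the path at ωB97M-V/def2-TZVP//B3LYP-D3(BJ)/def2-SVP in the gas phase.

B: How does that barrier stand against the geometry's own level?

A: As computed, in electronic energy in the gas phase, the change from B3LYP-D3(BJ)/def2-SVP to ωB97M-V/def2-TZVP//B3LYP-D3(BJ)/def2-SVP moves the barrier, counted from the minimum at the reactant end of the path, by 0.6 kcal/mol, which counts as about the same.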